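The question is how high the barrier of the step `CC(C)[C:9]#[CH:4].Cl[B:5](Cl)[Cl:6]>>CC(C)/[C:9](=[CH:4]/[Cl:6])[B:5](Cl)Cl` is, and how far that figure depends on the method used for the energy.

Start with the drawn structures. In the alkyne `[CH:4]#[C:9]C(C)C`, C9 bears the isopropyl group and is joined through the triple bond C9-C4 to the terminal carbon C4, which bears one hydrogen. In boron trichloride `Cl[B:5](Cl)[Cl:6]`, B5 bears three chlorine atoms, and Cl6 is one of them. Reading across to the product `CC(C)/[C:9](=[CH:4]/[Cl:6])[B:5](Cl)Cl`, C9-B5 forms, C4-Cl6 forms and B5-Cl6 breaks, while the triple bond C9-C4 drops to a double bond. Two bonds form and one breaks. B5 keeps its other two chlorine atoms. The isopropyl group stays on C9, the atom that takes up boron, and the hydrogen stays on C4, the atom that takes up Cl6.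

The step drawn here, read from left to right, is a haloboration of an alkyne, boron and the halogen adding to one side over four centres.

Two things remain open. How high does the saddle point of this step stand above the two separated molecules? And when the structures stay fixed and only the method for the energy changes, what becomes of that number?

An energy needs its terms stated: the level is ωB97M-V/def2-TZVP//B3LYP-D3(BJ)/def2-SVP in the gas phase and the energies are given in electronic energy, unless something else is named; a barrier is counted from the separated molecules. For this step the calculation arrives at a 17.2 kcal/mol barrier in electronic energy above the separated molecules at ωB97M-V/def2-TZVP//B3LYP-D3(BJ)/def2-SVP in the gas phase.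

The same saddle point and the same minima can be given their energies by other methods. The barrier in electronic energy above the separated molecules in the gas phase, always with the saddle point and the minima on both sides as optimised at B3LYP-D3(BJ)/def2-SVP, comes to 12.8 kcal/mol at B3LYP-D3(BJ)/def2-SVP, 20.3 kcal/mol at B3LYP/6-31G(d), 19.6 kcal/mol at M06-2X/def2-TZVP, 14.9 kcal/mol at ωB97X-D/def2-SVP and 17.2 kcal/mol at ωB97M-V/def2-TZVP.

How far does each of these stand from the value at the level of the geometries? Going from B3LYP-D3(BJ)/def2-SVP to B3LYP/6-31G(d)//B3LYP-D3(BJ)/def2-SVP, in electronic energy in the gas phase, raises the barrier, counted from the separated molecules, by 7.5 kcal/mol. Likewise, going from B3LYP-D3(BJ)/def2-SVP to M06-2X/def2-TZVP//B3LYP-D3(BJ)/def2-SVP, in electronic energy in the gas phase, raises the barrier, counted from the separated molecules, by 6.8 kcal/mol. Finally, going from B3LYP-D3(BJ)/def2-SVP to ωB97X-D/def2-SVP//B3LYP-D3(BJ)/def2-SVP, in electronic energy in the gas phase, raises the barrier, counted from the separated molecules, by 2.1 kcal/mol.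

Where does the step lead? The path ends with a -11.9 kcal/mol reaction energy in electronic energy between the minima at the two ends of the path at B3LYP-D3(BJ)/def2-SVP in the gas phase. The calculation also gives a -10.7 kcal/mol reaction energy in electronic energy between the minima at the two ends of the path at ωB97M-V/def2-TZVP//B3LYP-D3(BJ)/def2-SVP in the gas phase.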